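The question is which bonds change when a nitrile sulfide meets an alkynal, and how high the barrier of that step is.

In `COC(=O)C[C:4]#[N+:2][S-:3].C[C:6]#[C:8]C=O>>COC(=O)C[c:4]1[n:2][s:3][c:8](C=O)[c:6]1C`, C4 carries a methylene group, and that methylene group carries the methyl ester group. C4 is triple-bonded to N2, which bears a formal positive charge, and N2 is bonded to S3, which bears a formal negative charge and has no further substituent. The chain C4, N2, S3 thus has two open ends, C4 and S3. In the second partner, C6 and C8 are joined by a triple bond; C6 carries a methyl group and C8 carries a formyl group.

The reaction joins the ends of the chain to the ends of the alkyne: C4 bonds to C6, the carbon with the methyl group, and S3 bonds to C8, the carbon with the formyl group. Two bonds form, C4-C6 and S3-C8, and no bond breaks. No hydrogen moves either. The product `COC(=O)C[c:4]1[n:2][s:3][c:8](C=O)[c:6]1C` is a five-membered ring of three carbons, one nitrogen and one sulfur, and it carries no formal charges. Read round the ring, the atoms run C4, N2, S3, C8, C6. The nitrogen-sulfur bond stays in place, and N2 gains no new partner. The height of the barrier comes from the calculation.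

Energies are electronic, at B3LYP-D3(BJ)/def2-SVP; the barrier is counted from the complex of the two partners; each number in a solvent rests on single points at the gas-phase geometries and is set against the gas phase; 0.5 kcal/mol or less counts as about the same. For this step the calculation finds a barrier of 16.9 kcal/mol in the gas phase. The conductor-like model lowers the barrier by 0.3 kcal/mol in acetonitrile and leaves it unchanged to the tenth of a kcal/mol in toluene: both count as about the same as in the gas phase. C4 keeps its methylene group in the product. SMD raises the barrier by 0.3 kcal/mol in acetonitrile and raises it by 0.7 kcal/mol in toluene: the first counts as about the same as in the gas phase. C8 keeps its formyl group in the product. The two continuum models part most for toluene: SMD gives a barrier 0.7 kcal/mol higher than the conductor-like model. By charge is meant the IAO charge. The labelled atoms are C4, N2 and S3 of the chain and the two alkyne carbons C6 and C8; at them C4-C6 and S3-C8 form, and the triple bonds C4-N2 and C6-C8 become ring bonds. At the transition state the labelled atoms bear about as much charge, signs aside, as at the reactant end of the path. Take 100 steps computed alike whose labelled atoms bear about as much charge, signs aside, at the transition state: acetonitrile in the conductor-like model lowers the barrier in 48 of them, leaves it about the same in 35 and raises it in 17; this step is among the 35 with about the same barrier; in SMD acetonitrile leaves this step's barrier about the same.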